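The forecaster could see the structures, the bonds that change, the level and the medium; it could see no number of the calculation. The step as drawn is `c1ccc2c(c1)ccc[c:1]2[CH:6]Sc1nc(Cl)cc(Nc2cc(c(cc2)C)C)n1.N#C[CH:9]=[CH2:2]>>S(c1nc(Cl)cc(n1)Nc1ccc(c(c1)C)C)[C@H:6]([CH2:2][CH:9]C#N)[c:1]1cccc2ccccc12`.

What do the structures show? In the substrate, C6 carries one hydrogen, an unpaired electron, a sulfur and C1 of the naphthalene ring. The sulfur links C6 to a chloropyrimidine ring. In the acrylonitrile, C2 is the unsubstituted end of the double bond and C9 bears the cyano group. C6-C2 forms, C2-C9 turns into a single bond, and in the product the unpaired electron sits on C9. The step is an attack of a carbon radical on an alkene bearing an acceptor group.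

How willing should the radical be? The forecaster reasoned that the naphthalene ring would spread the spin at C6 widely. It thought the sulfur lone pair would add further delocalisation. The radical was expected to be sluggish. Forming the new bond should give up this stabilisation, and the cyano-stabilised radical should recover only part of it.

What might help? The radical should be somewhat nucleophilic and the alkene electron-poor, so some charge transfer should lower the barrier. The forecaster thought the chloropyrimidine ring would weaken the donation from sulfur.

What of the partners themselves? The forecaster reasoned that dispersion would hold them together and enlarge the electronic barrier. It expected a further cost in free energy for the tighter transition state.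

Where should the transition state lie? Because the radical would be stabilised and the driving force weak, the forecaster expected a transition state somewhat later than for simple alkyl radicals. From this it guessed a free-energy barrier and a length for the forming C6-C2 bond.

How high is the step? Gas-phase free energy (Grimme's treatment of low modes, at 298 K and 1 atm) is meant, counted from the two partners' complex. The neural network potential OrbMol v2 gave both geometries and energies.

What energy separates the two sides? The balance of the step is a reaction energy of -7.3 kcal/mol between the minima at either end.

And the climb? The computation shows a barrier of 14.6 kcal/mol. The blind forecast of 15.0 kcal/mol for the barrier lies 0.4 kcal/mol over the calculated value. A single arrangement and conformer of the partners was followed, and a lower one may exist.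

What do the existing bonds do? The double bond of the acrylonitrile appears with C2-C9 measuring 1.33 Å at the reactant end of the path, C2-C9 measuring 1.37 Å at the transition state and C2-C9 measuring 1.49 Å at the end of the path. The bond to the naphthalene ring appears with C6-C1 measuring 1.40 Å at the reactant end of the path, C6-C1 measuring 1.46 Å at the saddle and C6-C1 measuring 1.51 Å at the path's product end.

The new bond remains. The optimised structures give a C6-C2 length of 1.56 Å at the product end and C6-C2 measuring 2.17 Å at the saddle point. The forecast of 2.25 Å for C6-C2 is 0.08 Å longer than the calculated value. The potential imitates ωB97M-V/def2-TZVPD.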